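In `COC[N+:6]([CH-:9][CH:1]=[CH2:4])=[CH2:7]>>COC[N:6]1[CH:9]=[CH:1][CH2:4][CH2:7]1` one bond has to be made, C7-C4, and none is drawn as breaking. The reactant is an open chain, neutral overall, with two formal charges: N6 bears the positive charge and C9 the negative one. Three carbons are attached to N6: the methylene carbon C7, joined to it by a double bond; C9, joined by a single bond; and the methylene carbon of a methoxymethyl group. C9 bears one hydrogen and a vinyl group made up of C1 and C4, with C4 as its methylene end. The new bond C7-C4 forms between the two methylene ends of the chain. In the same step N6-C7 drops to a single bond, C1-C4 drops to a single bond, and C9-C1 rises to a double bond. The product is a ring of five atoms, one of them nitrogen. In that ring N6 and C9 bear no formal charge, and C7 and C4 stand as neighbouring methylene carbons. We have computed 35 reactions of this reaction's class ourselves and counted them into a card (a summary in numbers, counted over reactions of one class); as drawn, each of them is a 1,5-electrocyclisation of a C-vinyl azomethine ylide; these reactions all start from an azomethine ylide with a CH2 end, a vinyl group as the only group on its other carbon and a carbon group other than methyl on nitrogen. The setting: electronic energy, ωB97M-V/def2-TZVP//B3LYP-D3(BJ)/def2-SVP, the gas phase; a barrier is measured from the minimum at the reactant end of the path. The barriers on the card centre on a median of 8.1 kcal/mol and, for eight of ten, stay between 7.6 kcal/mol and 9.4 kcal/mol. On its own members, one left out at a time, the card's estimate errs by 0.8 kcal/mol on the mean and stays within two kcal/mol for 89% of them. The card's estimate for this reaction, made without it, comes to 8.1 kcal/mol. This reaction's barrier from the calculation itself is 9.3 kcal/mol. The range of eight in ten of the card's barriers has this one at its upper edge, within 0.1 kcal/mol of that end. By 1.2 kcal/mol the estimate is too low: a miss larger than the card's mean error, 0.8 kcal/mol. At the saddle point, for C7-C4 eight of ten of the card's reactions have 2.46 Å to 2.52 Å, the card estimates 2.49 Å, and the calculation gives 2.47 Å.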